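`C/[CH:1]=[CH:7]/[CH2:5][CH2:3]/[CH:6]=[CH:2]/[N+](=O)[O-]`

Notes to self, bonds to track: C1-C2 forms, C5-C3 breaks. That is the whole list of bonds made and lost as drawn. Alongside them, C7-C5 rises to a double bond and C3-C6 rises to a double bond, while C1-C7 drops to a single bond and C6-C2 drops to a single bond.

The reactant is `C/[CH:1]=[CH:7]/[CH2:5][CH2:3]/[CH:6]=[CH:2]/[N+](=O)[O-]`, an open chain. C1 carries the methyl group, C2 carries the nitro group, and the two methylene carbons C5 and C3 sit in the middle of the chain, joined to each other. The product is `C[C@H:1]([CH:7]=[CH2:5])[C@@H:2]([N+](=O)[O-])[CH:6]=[CH2:3]`. There C1 and C2 are joined, each of them is now a stereocentre, and C5 and C3 have become the ends of two vinyl groups. Whole reaction for reference: `C/[CH:1]=[CH:7]/[CH2:5][CH2:3]/[CH:6]=[CH:2]/[N+](=O)[O-]>>C[C@H:1]([CH:7]=[CH2:5])[C@@H:2]([N+](=O)[O-])[CH:6]=[CH2:3]`.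

Counting round the reacting atoms gives C1, C7, C5, C3, C6, C2, so at the transition state they form a ring of six atoms. The shape of that ring in the calculation is a boat.

Questions I want answered on the way along the path. Where do the atoms of the two key bonds stand at the start of the stretch in which the bonds change, and what is the energy there? Where in that stretch does the transition state lie? Does the new bond come in at the same pace as the old one goes, or is there an order? How high is the barrier?

Conventions, so I do not trip over them later: what follows is electronic energy at B3LYP-D3(BJ)/def2-SVP in the gas phase wherever nothing else is named, with each barrier counted from the minimum at the reactant end of the path. Also, by bond order is meant the Wiberg bond order in the IAO basis, by charge the IAO charge.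

Start at the reactant end and look at the two distances, the gap across the chain ends and the link between the methylene carbons. 1% into the stretch of the path in which the bonds change, the electronic energy at B3LYP-D3(BJ)/def2-SVP in the gas phase stands at 15.0 kcal/mol above the minimum at the reactant end of the path; C1-C2 is 2.73 Å long (bond order 0.02), C5-C3 is 1.68 Å long (0.89).

Next thing to look at is the top of the path, same two distances and same two bond orders side by side. 50% into that stretch the energy stands at 35.8 kcal/mol; C1-C2 is 2.35 Å long (bond order 0.31), C5-C3 is 2.39 Å long (0.29).

On the location of the saddle point, the transition state comes at 50% of the stretch of the path in which the bonds change.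

Now the sequence question for the two key bonds. In the calculation, along the path C1-C2 lags behind C5-C3.

Last, the height. The path's own top corresponds to a barrier of 35.8 kcal/mol in electronic energy above the minimum at the reactant end of the path at B3LYP-D3(BJ)/def2-SVP in the gas phase. A single-point energy on the same geometries yields a barrier of 44.6 kcal/mol in electronic energy above the minimum at the reactant end of the path at ωB97M-V/def2-TZVP//B3LYP-D3(BJ)/def2-SVP in the gas phase.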